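`COC(=O)C[N+:3](=[CH2:4])[O-:7].c1cncc([C:1]#[CH:9])c1`

How different is the barrier of this step from one level of theory to another, when the structures are optimised only once?

Let us start with the bonds: C4-C9 and O7-C1 form in this reaction, `COC(=O)C[N+:3](=[CH2:4])[O-:7].c1cncc([C:1]#[CH:9])c1>>COC(=O)C[N:3]1[CH2:4][CH:9]=[C:1](c2cccnc2)[O:7]1`. On the left, C4 is a methylene end, doubly bonded to N3. N3 bears a formal positive charge, and O7, joined to it, bears a formal negative one. The arm on N3 ends in the ester group. In the other molecule, C1 and C9 share a triple bond; C1 carries the pyridine ring and C9 a hydrogen. C4-N3 drops to a single bond in the same step, and C9-C1 stands as a double bond in the product. Walk around the product and you meet N3, C4, C9, C1 and O7 in a five-membered ring.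

As drawn, from left to right, this step is a 1,3-dipolar cycloaddition of a nitrone to an alkyne.

In the calculation, the saddle point and the minima on both sides were optimised at B3LYP-D3(BJ)/def2-SVP in the gas phase, and at the saddle point the reacting atoms form a ring of five atoms. Each further level is a single point on those geometries. Two questions are open now. How high is the barrier at each level, and what reaction energy stands beside it?

Unless something else is named, barriers are counted from the separated molecules and given in electronic energy, in the gas phase, at B3LYP-D3(BJ)/def2-SVP. Begin with the level of the geometries, where the step has a 3.1 kcal/mol barrier in electronic energy above the separated molecules at B3LYP-D3(BJ)/def2-SVP in the gas phase. For the reaction as a whole, the calculation has a reaction energy of -56.2 kcal/mol in electronic energy between the separate, relaxed molecules of the two sides at B3LYP-D3(BJ)/def2-SVP in the gas phase.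

What happens when the basis set is replaced and the functional is kept? The step now has an 8.6 kcal/mol barrier in electronic energy above the separated molecules at B3LYP-D3(BJ)/def2-TZVP//B3LYP-D3(BJ)/def2-SVP in the gas phase. In electronic energy in the gas phase, the change from B3LYP-D3(BJ)/def2-SVP to B3LYP-D3(BJ)/def2-TZVP//B3LYP-D3(BJ)/def2-SVP raises the barrier, counted from the separated molecules, by 5.5 kcal/mol. For the whole reaction there is a reaction energy of -47.4 kcal/mol in electronic energy between the separate, relaxed molecules of the two sides at B3LYP-D3(BJ)/def2-TZVP//B3LYP-D3(BJ)/def2-SVP in the gas phase.

What does a second functional give on that basis set? On those geometries the step has a 7.1 kcal/mol barrier in electronic energy above the separated molecules at PBE0-D3(BJ)/def2-TZVP//B3LYP-D3(BJ)/def2-SVP in the gas phase. In electronic energy in the gas phase, the change from B3LYP-D3(BJ)/def2-SVP to PBE0-D3(BJ)/def2-TZVP//B3LYP-D3(BJ)/def2-SVP raises the barrier, counted from the separated molecules, by 4.0 kcal/mol. The two sides of the reaction are separated by a reaction energy of -56.8 kcal/mol in electronic energy between the separate, relaxed molecules of the two sides at PBE0-D3(BJ)/def2-TZVP//B3LYP-D3(BJ)/def2-SVP in the gas phase.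

And a third functional on that basis set? Here the step has an 11.5 kcal/mol barrier in electronic energy above the separated molecules at ωB97X-D/def2-TZVP//B3LYP-D3(BJ)/def2-SVP in the gas phase. In electronic energy in the gas phase, the change from B3LYP-D3(BJ)/def2-SVP to ωB97X-D/def2-TZVP//B3LYP-D3(BJ)/def2-SVP raises the barrier, counted from the separated molecules, by 8.4 kcal/mol. The whole reaction comes out with a reaction energy of -53.2 kcal/mol in electronic energy between the separate, relaxed molecules of the two sides at ωB97X-D/def2-TZVP//B3LYP-D3(BJ)/def2-SVP in the gas phase.

One level remains, and it differs from the others in both its functional and its basis set. On the same geometries the step has a 5.1 kcal/mol barrier in electronic energy above the separated molecules at M06-2X/6-31G(d)//B3LYP-D3(BJ)/def2-SVP in the gas phase. The whole reaction comes with a reaction energy of -63.2 kcal/mol in electronic energy between the separate, relaxed molecules of the two sides at M06-2X/6-31G(d)//B3LYP-D3(BJ)/def2-SVP in the gas phase. In electronic energy in the gas phase, the change from B3LYP-D3(BJ)/def2-SVP to M06-2X/6-31G(d)//B3LYP-D3(BJ)/def2-SVP raises the barrier, counted from the separated molecules, by 2.0 kcal/mol.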